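`C=C[C:3](=O)[CH2:6][C:2](=[O:9])[N:1](C)C`

Notes to self on this fragmentation. Start with what sits where. C2 is an amide carbon: O9 is double-bonded to it, N1 is single-bonded to it, and N1 carries two methyl groups. C3 is a ketone carbon, and it carries a vinyl group. The methylene C6 stands between the two, bonded to both C2 and C3. So the reactant has two carbonyl groups joined through one methylene, with the dimethylamino nitrogen on one side and the vinyl group on the other.

The reaction as drawn: `C=C[C:3](=O)[CH2:6][C:2](=[O:9])[N:1](C)C>>[O:9]=[C:2]=[CH2:6].C=C[C:3](=O)[N:1](C)C`.

Read the labels across the arrow. N1-C3 forms, C6-C3 breaks and N1-C2 breaks, so one bond forms and two break. C6-C2 rises to a double bond, and that carbon pair leaves with O9 as the ketene `[CH2:6]=[C:2]=[O:9]`. The other product, `C=C[C:3](=O)[N:1](C)C`, keeps the vinyl group and the oxygen on C3, and it now has the dimethylamino nitrogen on that carbon. So the nitrogen moves from one carbonyl carbon to the other, and the methylene goes off with C2. N1, C2, C6 and C3 make up the ring of the transition state, four atoms in all, and C2-O9 lies outside it.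

What would one expect from the structures alone? The forecaster reasoned that N1 would be a reluctant nucleophile, since its lone pair would be tied up with the C2 carbonyl. That nitrogen would have to attack a ketone carbon that was only modestly activated. The forecaster expected poor orbital overlap in a four-membered cyclic transition state with partial bonds around the ring, and it reasoned that the barrier would have to pay for this. It thought that charge spread over two carbonyl groups would ease the barrier a little.

For the sequence, the forecaster expected N1 to add to C3 with N1-C2 loosening as the new amide bond formed. It argued that the nitrogen could not comfortably hold two acyl partners. The C6-C3 cleavage was thought to come once the tetrahedral arrangement collapsed. It concluded that N1-C2 would change before C6-C3, that the transition state would be central, and that the path would run in two stages, addition and then fragmentation.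

Now the calculation. For the numbers, the level is B3LYP-D3(BJ)/def2-SVP in the gas phase and the energies are given in electronic energy, unless something else is named; a barrier is counted from the minimum at the reactant end of the path. Charges are IAO charges and bond orders are Wiberg bond orders in the IAO basis.

On the climb, the three lengths to watch are N1-C3, C6-C3 and N1-C2. 25% into the stretch of the path in which the bonds change, the electronic energy at B3LYP-D3(BJ)/def2-SVP in the gas phase stands at 36.8 kcal/mol above the minimum at the reactant end of the path; N1-C3 is 2.06 Å long (bond order 0.21), C6-C3 is 1.72 Å long (0.83), N1-C2 is 1.44 Å long (0.97).

Where is the top? The transition state comes at 49% of the stretch of the path in which the bonds change. What do the three bonds look like up there? 49% into the stretch of the path in which the bonds change, the electronic energy at B3LYP-D3(BJ)/def2-SVP in the gas phase stands at 58.7 kcal/mol above the minimum at the reactant end of the path; N1-C3 is 1.69 Å long (bond order 0.64), C6-C3 is 2.15 Å long (0.38), N1-C2 is 1.56 Å long (0.76). The climb to that saddle is a barrier in electronic energy above the minimum at the reactant end of the path at B3LYP-D3(BJ)/def2-SVP in the gas phase that comes to 58.7 kcal/mol. Beside it stands a barrier in electronic energy above the minimum at the reactant end of the path at ωB97M-V/def2-TZVP//B3LYP-D3(BJ)/def2-SVP in the gas phase that comes to 58.6 kcal/mol. The blind forecast of 48.0 kcal/mol for the barrier in electronic energy above the minimum at the reactant end of the path at B3LYP-D3(BJ)/def2-SVP in the gas phase lies 10.7 kcal/mol under the calculated value. As for where that puts the saddle, the blind forecast that the transition state would be central holds: judged by how far the bond changes have come, the transition state is central.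

Do the three bonds change together or one after the other? N1-C3 reaches half of its change at 48% of the stretch of the path in which the bonds change; C6-C3 reaches half of its change at 44% of that stretch; N1-C2 reaches half of its change at 63% of that stretch. The blind forecast that N1-C2 would change before C6-C3 along the path has the numbers leaning against it: they put C6-C3 ahead, though not by enough on every measure for a firm call. That leaves the shape of the whole profile. The forecast that the path would run in two stages does not hold: the path runs in one stage.

Now the far side of the saddle, with the same three bonds in view. 75% into the stretch of the path in which the bonds change, the electronic energy at B3LYP-D3(BJ)/def2-SVP in the gas phase stands at 48.0 kcal/mol above the minimum at the reactant end of the path; N1-C3 is 1.46 Å long (bond order 0.94), C6-C3 is 2.63 Å long (0.04), N1-C2 is 1.84 Å long (0.44). At 75% of that stretch the path is not yet at its end: the energy there lies 21.8 kcal/mol above the minimum at the product end of the path. The step has a 26.2 kcal/mol reaction energy in electronic energy between the minima at the two ends of the path at B3LYP-D3(BJ)/def2-SVP in the gas phase.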